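The 3-(trifluoromethyl)phenyl member: `FC(F)(F)c1cccc(/[CH:2]=[CH:6]/[CH2:7][Si:3](F)(F)F)c1>>FC(F)(F)c1cccc([C@@H:2]([CH:6]=[CH2:7])[Si:3](F)(F)F)c1`. The fluoro member: `F/[CH:2]=[CH:6]/[CH2:7][Si:3](F)(F)F>>F[C@H:2]([CH:6]=[CH2:7])[Si:3](F)(F)F`. As drawn, from left to right, either reaction is a 1,3-silyl shift of an allylsilane.

The single change between the two structures is the group on C2: the 3-(trifluoromethyl)phenyl member carries a benzene ring there, bonded to C2 through one ring carbon, and the fluoro member carries a fluorine atom. In the 3-(trifluoromethyl)phenyl member the trifluoromethyl group stands on the ring meta to that ring carbon. The rest of the two reactants is drawn alike. Each has a chain of three carbons, C2, C6 and C7, with a double bond between C2 and C6, one hydrogen on each of these two atoms, and a methylene group at C7. That methylene carbon is bonded to Si3, the silicon of a trifluorosilyl group.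

The same bonds change in both reactions. The Si3-C2 bond forms and the Si3-C7 bond breaks, so the silicon passes from one end of the chain to the other. C6-C2 drops to a single bond, and C7-C6 rises to a double bond. The varied group stands directly on C2, the atom that receives the silicon, and it stays bonded there.

In each product, C2 carries a hydrogen, the varied group, Si3 and C6, and it is drawn as a stereocentre. C6 and C7 make up a terminal vinyl group.

The zero of both barriers is the reactant at its lowest located minimum; the kind of energy and the level stay the same throughout: electronic energy, at B3LYP-D3(BJ)/def2-SVP; the energies in both media rest on the geometries optimised in the gas phase; gaps of 1.0 kcal/mol or less are left uncalled.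

The 3-(trifluoromethyl)phenyl member comes to a barrier of 47.1 kcal/mol in the gas phase, the fluoro member to one of 53.6 kcal/mol; the gap is 6.5 kcal/mol, and the lower barrier is the 3-(trifluoromethyl)phenyl member's.

In a conductor-like polarizable continuum model of acetonitrile the calculation gives 45.4 kcal/mol for the 3-(trifluoromethyl)phenyl member and 51.7 kcal/mol for the fluoro member: the two lie 6.3 kcal/mol apart, and the 3-(trifluoromethyl)phenyl member has the lower barrier.

Between the gas phase and the conductor-like model of acetonitrile the two barriers move by -1.7 kcal/mol (the 3-(trifluoromethyl)phenyl member) and -1.9 kcal/mol (the fluoro member); with its sign, as the fluoro member's barrier less the 3-(trifluoromethyl)phenyl member's, the gap reads +6.5 kcal/mol and then +6.3 kcal/mol: a move of 0.2 kcal/mol.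

Over 245 counted pairs, made of 186 reactions of this class, the sizes of the moves have these medians: 1.1 kcal/mol for a barrier, 0.3 kcal/mol for a gap; for eight of ten gaps the move is 0.9 kcal/mol or less; among the 158 pairs with a called gap in the gas phase the order is the same in the conductor-like model of acetonitrile for 152, the other way round for none and too close to call for 6; this pair is among those counted.

If a further pair of this class is in question, the gap in the gas phase stands for the gap in the conductor-like model of acetonitrile, give or take 0.9 kcal/mol in eight cases of ten; a single barrier is another matter: its median move, 1.1 kcal/mol, is at least twice the gap's, 0.3 kcal/mol; none of these numbers says how accurate the continuum model is.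

This pair's gap moves by 0.2 kcal/mol, within the 0.9 kcal/mol that eight of ten keep; and the order stands: the lower barrier is the 3-(trifluoromethyl)phenyl member's in the gas phase and in the conductor-like model of acetonitrile.

How often such an estimate holds was counted on some computed cases of the class; for further cases it may hold less often.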